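What sits around the reacting atoms? In `[CH2:7]=[CH:4][CH2:10][O:1][c:12]1[cH:9][cH:3][c:6](SC)[cH:2][cH:5]1` an allyl chain hangs on the ether oxygen O1, which is bonded to ring carbon C12. Next to C12 stands C9, a ring carbon that carries one hydrogen. Across the ring from C12, on C6, sits the methylthio group.

Which bonds must change to reach `[CH2:10]=[CH:4][CH2:7][C@H:9]1[CH:3]=[C:6](SC)[CH:2]=[CH:5][C:12]1=[O:1]`? C9-C7 forms and O1-C10 breaks. C12-O1 rises to a double bond, and so does C10-C4, while C4-C7 drops to a single bond. The atoms O1, C12, C9, C7, C4 and C10 make up a ring of six at the transition state, in the chair shape. In the product C9 bears four single bonds and the allyl chain.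

What would one expect for the energies? The forecaster reasoned that the new carbonyl group and the new carbon-carbon bond should repay the broken carbon-oxygen bond, but that the ring should pay with its aromatic stabilisation. It thought that this balance would leave the dienone only slightly above the ether. The forecaster argued that the lone pair on sulfur could push electron density toward the carbonyl group (a mistake, since in the dienone it donates to C3 and has no resonance path to the carbonyl), and that such a push should ease both the climb and the reaction energy a touch.

From where, and in which energy, is the climb counted? Throughout, barriers are counted from the reactant at its lowest located minimum; unless something else is named they are given in electronic energy, in the gas phase, at ωB97M-V/def2-TZVP//B3LYP-D3(BJ)/def2-SVP. For this saddle point the calculation finds a 39.5 kcal/mol barrier in electronic energy above the reactant at its lowest located minimum at ωB97M-V/def2-TZVP//B3LYP-D3(BJ)/def2-SVP in the gas phase. On the height of the climb, the blind forecast of 32.0 kcal/mol for the barrier in electronic energy above the reactant at its lowest located minimum at ωB97M-V/def2-TZVP//B3LYP-D3(BJ)/def2-SVP in the gas phase was 7.5 kcal/mol too low.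

Where does the dienone end up? The two sides are separated by a reaction energy of 8.8 kcal/mol in electronic energy between the separate, relaxed molecules of the two sides at ωB97M-V/def2-TZVP//B3LYP-D3(BJ)/def2-SVP in the gas phase. The blind forecast of 2.0 kcal/mol for the reaction energy in electronic energy between the separate, relaxed molecules of the two sides at ωB97M-V/def2-TZVP//B3LYP-D3(BJ)/def2-SVP in the gas phase was 6.8 kcal/mol too low.

What do other levels make of the same geometries? Side by side, the barrier in electronic energy above the reactant at its lowest located minimum in the gas phase, always with the saddle point and the minima on both sides as optimised at B3LYP-D3(BJ)/def2-SVP, comes to 33.3 kcal/mol at B3LYP-D3(BJ)/def2-SVP, 39.2 kcal/mol at M06-2X/6-311+G(d,p), 36.6 kcal/mol at PBE0-D3(BJ)/def2-SVP, 41.6 kcal/mol at ωB97X-D/def2-SVP and 39.5 kcal/mol at ωB97M-V/def2-TZVP. Each can be referred to the geometry's own level: set against B3LYP-D3(BJ)/def2-SVP, PBE0-D3(BJ)/def2-SVP//B3LYP-D3(BJ)/def2-SVP raises the barrier, counted from the reactant at its lowest located minimum, by 3.4 kcal/mol, both in electronic energy in the gas phase. Next, set against B3LYP-D3(BJ)/def2-SVP, M06-2X/6-311+G(d,p)//B3LYP-D3(BJ)/def2-SVP raises the barrier, counted from the reactant at its lowest located minimum, by 5.9 kcal/mol, both in electronic energy in the gas phase. Finally, set against B3LYP-D3(BJ)/def2-SVP, ωB97X-D/def2-SVP//B3LYP-D3(BJ)/def2-SVP raises the barrier, counted from the reactant at its lowest located minimum, by 8.3 kcal/mol, both in electronic energy in the gas phase.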